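Look at the two molecules with me, with nothing but the drawings to go on: `C[CH:8](C)[CH:6](O)O` and `[CH2:7]=[O:4]`. The forecaster pictured two hydrogen atoms passing from the diol to the carbonyl compound in a single ring-shaped event. What has to happen is plain from the drawings. H6-C6 breaks and O4-H6 forms. H8-C8 breaks and C7-H8 forms. C6-C8 rises to a double bond, and C7-O4 drops to a single bond. The products are `CO` and `CC(C)=C(O)O`.

How did the reasoning go from there? The forecaster reasoned that the hydrogen on the tertiary carbon should be the more hydride-like of the two, and that it would suit the carbonyl carbon. It reasoned that the two hydroxyl groups on the neighbouring carbon would assist the developing double bond. The forecaster argued that the methyl groups should stabilise the incipient alkene. Against these helps, the forecaster thought that cleaving two bonds from carbon to hydrogen while giving up the carbonyl pi bond should stay costly. It reasoned that the new double-bonded product would be a high-energy tautomer, so that the energies of the two sides should lie close to each other. From that balance the forecaster inferred that the saddle point would lie in the middle of the path. Both breaking bonds were expected to be clearly stretched there, and the hydride-like transfer was expected to have the more stretched bond of the two. The forecaster judged that transfers of this kind should carry large barriers, and that the hydroxyl groups would not change this greatly.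

Now to the calculation, and names come before anything else: partner A is `C[CH:8](C)[CH:6](O)O`, which bears H6, C6, C8 and H8, and partner B is `[CH2:7]=[O:4]`, which bears O4 and C7. The optimised saddle point is a ring of six reacting atoms with a single imaginary frequency of 1507i cm-1. Where do the breaking bonds stand? Start with the bond at the tertiary carbon, which begins as H8-C8 at 1.10 Å at the reactant end of the path and appears in the saddle point as H8-C8 at 1.47 Å at the transition state. The forecast of 1.40 Å for H8-C8 came out 0.07 Å too short, which counts as a hit. Its neighbour on the diol carbon starts out as H6-C6 at 1.10 Å at the reactant end of the path, and the saddle-point geometry has H6-C6 at 1.30 Å at the transition state. For this second length, the forecast of 1.35 Å for H6-C6 came out 0.05 Å too long, which counts as a hit. The two forming bonds complete the ring, with C7-H8 at 1.27 Å and O4-H6 at 1.26 Å.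

How far along is the whole event at that point? You need a convention here: charges are IAO charges and bond orders are Wiberg bond orders in the IAO basis, at B3LYP-D3(BJ)/def2-SVP. By that count, H8-C8 has covered 62% of the way to its product bond order at the transition state, and H6-C6 has covered 48% of the way to its product bond order. On the forming side, C7-H8 has covered 61% of the way to its product bond order, and O4-H6 has covered 50% of the way to its product bond order. Over the whole set, the four forming and breaking bonds have made 55% of their change in bond order on average. As for the course of the changes, along the path the bonds change in one stage. On the place of the saddle point along the path, the blind forecast that the transition state would be central holds: the transition state is central.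

What does it cost to get there? One more convention, then the energies: energies are given in electronic energy at ωB97M-V/def2-TZVP//B3LYP-D3(BJ)/def2-SVP in the gas phase, unless something else is named, and a barrier is counted from the separated molecules. The two sides are separated by a 6.7 kcal/mol reaction energy in electronic energy between the separate, relaxed molecules of the two sides at ωB97M-V/def2-TZVP//B3LYP-D3(BJ)/def2-SVP in the gas phase. Bending the molecules into shape takes 57.5 kcal/mol of electronic energy to distort partner A into its transition-state shape at B3LYP-D3(BJ)/def2-SVP in the gas phase. The other molecule needs 17.8 kcal/mol of electronic energy to distort partner B into its transition-state shape at B3LYP-D3(BJ)/def2-SVP in the gas phase. Set against these is an electronic interaction energy of -32.0 kcal/mol between the two distorted partners at the transition state at B3LYP-D3(BJ)/def2-SVP in the gas phase. On the geometry's own method you find a barrier of 43.2 kcal/mol in electronic energy above the separated molecules at B3LYP-D3(BJ)/def2-SVP in the gas phase. The refined energy comes out as a barrier of 53.2 kcal/mol in electronic energy above the separated molecules at ωB97M-V/def2-TZVP//B3LYP-D3(BJ)/def2-SVP in the gas phase. And the height of the climb: the blind forecast of 45.0 kcal/mol for the barrier in electronic energy above the separated molecules at ωB97M-V/def2-TZVP//B3LYP-D3(BJ)/def2-SVP in the gas phase came out 8.2 kcal/mol too low.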